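Start with the groups at the reacting atoms, as the reaction draws them: `C[C:1]#[N+:5][CH-:6][C:8](Cl)=[C:7](C)[CH3:10]>>C/[CH:1]=[N:5]/[CH:6]=[C:8](/Cl)[C:7](C)=[CH2:10]`. The step drawn here, read from left to right, is a [1,6] shift of hydrogen from a methyl group, cis to the dipole on the far carbon of the vinyl group, to the nitrile carbon of a C-vinyl nitrile ylide, giving a 2-azatriene. What sits at the reacting atoms of the ylide? C1 bears a methyl group and a triple bond to N5, which carries the formal positive charge. C6, bonded to N5, bears one hydrogen and the formal negative charge. C8 bears chlorine and a double bond to C7, and C7 bears two methyl groups, one of them C10, the carbon that holds H10. Which bonds change? H10-C10 breaks and H10-C1 forms. C10-C7 rises to a double bond, C7-C8 drops to a single bond, and C8-C6 rises to a double bond. What is new in the product? It carries no formal charge, C10 is a methylene end, and C1 now bears the former H10, its methyl group and a double bond to N5. Both barriers are electronic energies in the gas phase, counted from the reactant at its lowest located minimum, on geometries from B3LYP-D3(BJ)/def2-SVP. 13.7 kcal/mol at B3LYP/def2-SVP, 12.0 kcal/mol at B3LYP-D3(BJ)/def2-SVP: this step's barrier moves by -1.7 kcal/mol between the two. The moves of 166 steps computed alike in its class have the median -1.9 kcal/mol; eight of ten of those steps lie between -3.2 kcal/mol and -0.7 kcal/mol: this step lies inside that span. In eight of ten or more of these steps the class's median, added to the barrier at B3LYP/def2-SVP, gave the barrier at B3LYP-D3(BJ)/def2-SVP to within 1.3 kcal/mol: on a next step of the class computed alike allow for that much. Left as they are, this step's two barriers are 1.7 kcal/mol apart; the sum comes to 11.8 kcal/mol with the median, 0.2 kcal/mol away: within the allowance. This step does not belong to the 166 steps counted.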